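`COC(=O)c1ccc([C@H:1]2[CH:2]=[C:8](C(F)(F)F)[O:9]2)cc1>>COC(=O)c1ccc(/[CH:1]=[CH:2]/[C:8](C(F)(F)F)=[O:9])cc1`

`FC(F)(F)[C:8]1=[CH:2][C@@H:1](C2CC2)[O:9]1>>FC(F)(F)[C:8](/[CH:2]=[CH:1]/C1CC1)=[O:9]`

Each of the two reactions drawn here, read from left to right, is a four-electron ring opening of a 2H-oxete.

One change separates the two structures: the group on C1. The 4-(methoxycarbonyl)phenyl member has a benzene ring there, joined through one ring carbon, with a methyl ester on the ring carbon directly opposite. The cyclopropyl member has a three-membered carbon ring there, also joined through one ring carbon.

Everything else is shared, so the rest of these notes covers both members at once. Each reactant is a four-membered ring holding one oxygen and three carbons. Going round it: C1 carries a hydrogen and the varied group, and is singly bonded to C2 and to O9. C2 carries a hydrogen and is double-bonded to C8. C8 carries the trifluoromethyl group and is singly bonded to O9. C1 is a stereocentre, drawn as a single enantiomer in each reactant.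

Now the bond changes. O9-C1 breaks, and no new bond forms between atoms that were apart. O9-C8 rises to a double bond, C2-C1 rises to a double bond, and C8-C2 drops to a single bond. Worth keeping straight: the varied group sits directly on C1, an atom of the breaking bond, and the trifluoromethyl group stays on C8 in both members.

Each product is an open-chain trifluoromethyl ketone. C8 is its carbonyl carbon and O9 its oxygen, and C2 links C8 to C1, with the varied group and C8 trans across the double bond.

The two barriers have the same kind of zero: the reactant at its lowest located minimum; the numbers compared are barriers at B3LYP-D3(BJ)/def2-SVP in the gas phase; no structure is optimised anew for the other kind of energy: geometries and harmonic frequencies are those of B3LYP-D3(BJ)/def2-SVP; two barriers that lie 1.0 kcal/mol or less apart count as too close to call; to get the zero-point-corrected energy, the harmonic vibrations' zero-point energy is added to the electronic energy.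

In electronic energy the barrier is 16.1 kcal/mol for the 4-(methoxycarbonyl)phenyl member and 17.5 kcal/mol for the cyclopropyl member: the 4-(methoxycarbonyl)phenyl member has the lower barrier, by 1.4 kcal/mol.

For the 4-(methoxycarbonyl)phenyl member the barrier in the zero-point-corrected energy is 14.8 kcal/mol, for the cyclopropyl member it is 16.0 kcal/mol: the 4-(methoxycarbonyl)phenyl member has the lower barrier, by 1.2 kcal/mol.

The change from electronic energy to the zero-point-corrected energy moves the 4-(methoxycarbonyl)phenyl member's barrier by -1.3 kcal/mol and the cyclopropyl member's by -1.5 kcal/mol; the gap between the two, counted as the cyclopropyl member's barrier less the 4-(methoxycarbonyl)phenyl member's, changes from +1.4 kcal/mol to +1.2 kcal/mol, by 0.2 kcal/mol.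

Across 368 counted pairs of 264 reactions in this class, barriers move by 1.8 kcal/mol in the median, gaps by 0.1 kcal/mol, each taken without its sign; in eight of ten pairs the gap moves by 0.3 kcal/mol at most; among the 296 pairs with a called gap in electronic energy the order is the same in the zero-point-corrected energy for 291, the other way round for none and too close to call for 5; this pair is one of those counted.

Turning to a further pair of the class, take the gap in electronic energy as the estimate of the gap in the zero-point-corrected energy, usually to within 0.3 kcal/mol; a single barrier is another matter: its median move, 1.8 kcal/mol, is at least twice the gap's, 0.1 kcal/mol; what is counted is what the change of the kind of energy does to a pair's gap, not the error of the harmonic treatment.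

With 0.2 kcal/mol, the move of this pair's gap lies within the allowance of 0.3 kcal/mol; the 4-(methoxycarbonyl)phenyl member has the lower barrier in electronic energy and in the zero-point-corrected energy alike: the order holds.

How often such an estimate holds was counted on some computed cases of the class; for further cases it may hold less often.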